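In `C[C:4](=[CH2:8])[N-:9][N+:3]#[C:2]C1CCCC1` a cyclopentyl group sits on C2 at one end of the chain, and C4 bears a methyl group beside the methylene end C8. Between them lie N9, with the formal negative charge, and N3, with the formal positive charge. The step as drawn is `C[C:4](=[CH2:8])[N-:9][N+:3]#[C:2]C1CCCC1>>C[C:4]1=[N:9][N:3]=[C:2](C2CCCC2)[CH2:8]1`. As drawn, from left to right, this step is a 1,5-electrocyclisation of an N-vinyl nitrile imine. The product is a five-membered ring. The one new bond is C2-C8, and no bond breaks. N9-C4 rises to a double bond and C4-C8 drops to a single bond, while C2-N3, drawn triple on the left, is drawn double on the right.

How far apart do C2 and C8 stand at the transition state, and how far have the bonds along the chain changed there? Does charge shift between the two closing carbons? Charges are IAO charges and bond orders are Wiberg bond orders in the IAO basis, at B3LYP-D3(BJ)/def2-SVP. The saddle point has a C2-C8 distance of 2.41 Å at the transition state, against a C2-C8 distance of 1.51 Å at the product end of the path. The optimised structure has a bond order of 0.32 for C2-C8 at the transition state, and C2-C8 has made 26% of its change in bond order. Along the chain, the same structure has a bond order of 1.32 for N9-C4, a bond order of 1.53 for C4-C8 and a bond order of 2.06 for C2-N3. N9-N3, drawn single on both sides, has a bond order of 1.32 for N9-N3. The transition state is early, and the path has a single stage. For the charges, the starting structure has C2 with a charge of -0.02 e at the reactant end of the path and C8 with a charge of -0.38 e. The saddle point has C2 with a charge of 0.06 e at the transition state and C8 with a charge of -0.39 e.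

How high is the climb to this point, and where does the step end? Energies are given in free energy (low modes after Grimme, 1 atm) at ωB97M-V/def2-TZVP//B3LYP-D3(BJ)/def2-SVP in the gas phase and a barrier is counted from the minimum at the reactant end of the path, unless something else is named. For this ring closure, the calculation gives a 14.3 kcal/mol barrier in free energy (low modes after Grimme, 1 atm) above the minimum at the reactant end of the path at ωB97M-V/def2-TZVP//B3LYP-D3(BJ)/def2-SVP in the gas phase. The path closes with a reaction energy that comes to -47.7 kcal/mol in free energy (low modes after Grimme, 1 atm) between the minima at the two ends of the path at ωB97M-V/def2-TZVP//B3LYP-D3(BJ)/def2-SVP in the gas phase.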